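Where along its path does the saddle point of the step `O=[c:2]1[o:5][n:8][c:6](-[c:3]2ccc(-c3ccc(F)cc3)nc2)[o:1]1>>O=[C:2]=[O:5].Fc1ccc(-c2cc[c:3]([N:8]=[C:6]=[O:1])cn2)cc1` lie, and how does that place stand among the steps of its class and beside the reaction energy?

The bond to be made is C3-N8, and the bonds to be broken are C3-C6, N8-O5 and C2-O1. As drawn, from left to right, this step is a loss of carbon dioxide from a dioxazolone to an isocyanate (the Lossen type).

The reactant `O=[c:2]1[o:5][n:8][c:6](-[c:3]2ccc(-c3ccc(F)cc3)nc2)[o:1]1` is built on a five-membered ring of C2, O5, N8, C6 and O1. C2 is the carbonyl carbon of that ring: it carries an exocyclic oxygen by a double bond and is joined to the two ring oxygens, O1 and O5. N8 stands between O5 and C6 and carries no substituent. C6 is joined to N8, to O1 and, outside the five-membered ring, to C3. C3 is a carbon of a pyridine ring. It carries no hydrogen, and the two ring carbons next to it each carry one; one of those two is bonded to the pyridine nitrogen. The other neighbour of that nitrogen, the carbon para to C3, bears a fluorophenyl group, with the fluorine para to the bond between the two rings.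

Two molecules stand on the right. `O=[C:2]=[O:5]` is carbon dioxide, and it takes up C2, O5 and the exocyclic oxygen. `[O:1]=[C:6]=[N:8][c:3]1ccc(-c2ccc(F)cc2)nc1` is the isocyanate, and it holds C3, N8, C6 and O1 along with both six-membered rings.

Between the two sides the pyridine ring changes its point of attachment: C3-C6 breaks, and the new bond C3-N8 forms, which places the ring on nitrogen. N8-O5 breaks and C2-O1 breaks, and these two cuts part C2 and O5 from the rest of the five-membered ring. Two further bonds change in order only. C6-O1 rises to a double bond and becomes the carbonyl end of the isocyanate. O5-C2 rises to a double bond and becomes the partner of the carbonyl already on C2. N8 and C6 stay joined on both sides.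

Counted from the minimum at the reactant end of the path, the energies are electronic, at B3LYP-D3(BJ)/def2-SVP in the gas phase; how far a bond has come is measured by the share made of its change in Wiberg bond order from end to end of the path. This step's barrier is 41.7 kcal/mol and its reaction energy -46.1 kcal/mol. At the saddle point C3-N8 measures 2.14 Å (bond order 0.17), C3-C6 measures 1.52 Å (bond order 0.86), N8-O5 measures 1.93 Å (bond order 0.35) and C2-O1 measures 2.10 Å (bond order 0.21). The 65 steps of its class, computed alike, have a median of 45% for how far the four forming and breaking bonds have come at the saddle point, and eight of ten lie between 44% and 46%; here it is 45% on the mean: this step lies at that median. Cut in two at their median reaction energy, -46.0 kcal/mol, these steps stand so: the more downhill half has its saddle points at a median of 45%, the other half at 46%: within a point of each other: in this class the two halves do not part; this step is of the more downhill half. The 87 classes computed alike, cut in three by their median reaction energies: in the most downhill third (-107.9 kcal/mol to -31.5 kcal/mol) the classes' saddle points lie at a median of 27%, in the middle third at 39%, in the third at the uphill end (-9.5 kcal/mol to +39.7 kcal/mol) at 51%; this step's class, at -46.0 kcal/mol, is of the first third; for related steps textbooks know this direction, the more downhill the earlier the saddle point, as the Hammond postulate. In this step's class the bonds have come within one point of the class's median in eight of ten or more of the steps: so much to allow for on a next step of the class.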